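`N#C[C:5](C#N)=[CH:4][CH2:1][N:3]=[N+:2]=[N-:9]`

Notes to self: one change, one rearrangement. What stays the same in both reactions is the skeleton: a chain of three nitrogens sits on the methylene carbon C1, C1 is joined to C4, and C4 is double-bonded to C5. The cyano reaction as drawn is `N#C[C:5](C#N)=[CH:4][CH2:1][N:3]=[N+:2]=[N-:9]>>N#C[C:5](C#N)([CH:4]=[CH2:1])[N:9]=[N+:2]=[N-:3]`, and the 4-pyridyl reaction is `c1cc([C:5](c2ccncc2)=[CH:4][CH2:1][N:3]=[N+:2]=[N-:9])ccn1>>c1cc([C:5](c2ccncc2)([N:9]=[N+:2]=[N-:3])[CH:4]=[CH2:1])ccn1`. In both, the terminal nitrogen N9 forms a bond to C5, and N3-C1 breaks in the same step. C1-C4 rises to a double bond, and C4-C5 drops to a single bond.

What differs is the pair of groups on C5: two cyano groups in one member, two 4-pyridyl rings in the other. The change therefore sits directly on an atom that gains a bond. The bond that breaks, N3-C1, lies at the other end of the three-carbon stretch.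

Open questions: how high is the barrier in each member? What do C5 and the atoms of the nitrogen chain look like at each transition state? Where does each reaction end?

For the energies, the level is ωB97M-V/def2-TZVP//B3LYP-D3(BJ)/def2-SVP in the gas phase and the energies are given in electronic energy, unless something else is named; a barrier is counted from the reactant at its lowest located minimum. In the calculation, from the cyano member to the 4-pyridyl member the barrier in electronic energy above the reactant at its lowest located minimum at ωB97M-V/def2-TZVP//B3LYP-D3(BJ)/def2-SVP in the gas phase goes down by 5.9 kcal/mol, from 35.2 kcal/mol to 29.3 kcal/mol.

Now the transition states. By bond order is meant the Wiberg bond order in the IAO basis, by charge the IAO charge, at B3LYP-D3(BJ)/def2-SVP. On the path, the transition state is central in both members. Across the pair, the two members are about the same in the mean share of their change in bond order that the two forming and breaking bonds have made, the charge on C1 and the synchronicity, all at the transition state.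

The bond that ends on the varied carbon is N9-C5, and the bond to set beside it is N3-C1. Which of the two has come further? At the transition state of the 4-pyridyl member, N9-C5 is less advanced than N3-C1.

Next, the charges on the reacting atoms, starting at the carbon that bears the varied groups. The charge on C5 at the transition state of the cyano member, 0.03 e, is more negative than that at the transition state of the 4-pyridyl member, 0.10 e. At the nitrogen bonding to C5, the charge on N9 at the transition state of the cyano member, -0.27 e, is more positive than that at the transition state of the 4-pyridyl member, -0.33 e. At the nitrogen of the breaking bond, the charge on N3 at the transition state of the 4-pyridyl member, -0.28 e, is more negative than that at the transition state of the cyano member, -0.23 e.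

As for where the step ends, the reaction energy in electronic energy between the separate, relaxed molecules of the two sides at ωB97M-V/def2-TZVP//B3LYP-D3(BJ)/def2-SVP in the gas phase for the 4-pyridyl member, 4.4 kcal/mol, is lower than that for the cyano member, 11.2 kcal/mol. One last look at the barrier: the barrier in electronic energy above the reactant at its lowest located minimum at B3LYP-D3(BJ)/def2-SVP in the gas phase for the cyano member, 32.3 kcal/mol, is higher than that for the 4-pyridyl member, 26.6 kcal/mol.

Does the charge on N9 at the transition state go along with the barrier?

In this pair the lower barrier in electronic energy above the reactant at its lowest located minimum at ωB97M-V/def2-TZVP//B3LYP-D3(BJ)/def2-SVP in the gas phase goes with the more negative charge on N9 at the transition state.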